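Begin with the groups on the reacting atoms, as the drawing has them: `[CH:9]#[N+:1][NH-:4].O=C1C=CC(=O)N1C[CH:6]=[CH2:8]>>O=C1C=CC(=O)N1C[C@@H:6]1[CH:9]=[N:1][NH:4][CH2:8]1`. In the three-atom partner, `[CH:9]#[N+:1][NH-:4]`, C9 carries one hydrogen, N4 carries one hydrogen, and the middle atom N1 carries none.

As drawn, from left to right, this step is a 1,3-dipolar cycloaddition of a nitrile imine to an alkene.

This partner has a triple bond between C9 and N1 and a single bond between N1 and N4. Its formal charges stand on the two nitrogens: plus on N1, minus on N4. Its three heavy atoms carry hydrogens and no other substituent.

The second partner, `[CH2:8]=[CH:6]CN1C(=O)C=CC1=O`, has its reacting double bond between C6 and C8. C8 is a terminal methylene end with two hydrogens. C6 carries one hydrogen and a methylene link, and that link runs to the nitrogen of a five-membered imide ring. The ring has a carbonyl group on each side of its nitrogen, and a carbon-carbon double bond of its own opposite that nitrogen. As drawn, the imide ring and its double bond stand unchanged on the right-hand side.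

Which atom joins which? C9 joins C6, the alkene carbon with the side chain, and N4 joins C8, the terminal carbon. C9-C6 forms and N4-C8 forms, two new bonds. C9-N1 drops to a double bond, and C6-C8 drops to a single bond.

The product, `O=C1C=CC(=O)N1C[C@@H:6]1[CH:9]=[N:1][NH:4][CH2:8]1`, holds a new ring of C6, C9, N1, N4 and C8. N1 and N4 now bear no formal charge, N4 still has its hydrogen, and C6 is a stereocentre that bears the side chain.

Both barriers count from the separated molecules, at B3LYP-D3(BJ)/def2-SVP in the gas phase, with geometries and harmonic frequencies of that level; in this class two molecules meet at the saddle point.

Zero-point energy is what a molecule's vibrations keep at absolute zero; a barrier takes in its change from starting point to saddle point.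

2.6 kcal/mol in electronic energy, 4.3 kcal/mol with zero-point energy: a correction of +1.7 kcal/mol.

Over 176 counted reactions of the class: a median of +1.4 kcal/mol, +0.8 kcal/mol to +1.6 kcal/mol for four in five.

For a further reaction of the class: its electronic barrier plus 1.4 kcal/mol, margin 0.6 kcal/mol: enough in at least four of five counted reactions.

For this reaction the sum is 4.0 kcal/mol, the computed barrier 4.3 kcal/mol: a gap of 0.3 kcal/mol, inside the margin.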